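In `Cl[C:2]#[N+:5][O-:6].COC(=O)[C:1](C(F)(F)F)=[O:8]>>COC(=O)[C@:1]1(C(F)(F)F)[O:6][N:5]=[C:2](Cl)[O:8]1`, the carbonyl carbon C1 bears a trifluoromethyl group and a methyl ester group, and the carbon C2 of the other molecule bears a chlorine atom. The step drawn here, read from left to right, is a 1,3-dipolar cycloaddition of a nitrile oxide to a carbonyl group. The left side holds two molecules. In `Cl[C:2]#[N+:5][O-:6]`, C2 is joined by a triple bond to N5, which carries a formal positive charge, and N5 is joined to O6, which carries a formal negative charge. In `COC(=O)[C:1](C(F)(F)F)=[O:8]`, the ketone carbonyl group C1-O8 stands directly next to the carbonyl carbon of the ester. The right side holds one molecule, `COC(=O)[C@:1]1(C(F)(F)F)[O:6][N:5]=[C:2](Cl)[O:8]1`, a neutral compound with a five-membered ring whose atoms run C1, O6, N5, C2, O8. Two bonds form: C2-O8 joins the carbon of the nitrile oxide to the carbonyl oxygen, and O6-C1 joins the oxygen of the nitrile oxide to the carbonyl carbon. No bond is drawn as broken. C2-N5 drops to a double bond, and O8-C1 drops to a single bond. N5 and O6 carry no formal charge on the right. C1, with four different substituents, is a stereocentre, and the drawing gives it one configuration. The class is one in which two molecules become one; the two reaction energies told here are taken between the separate, relaxed molecules of the two sides, as the product side's energy less the reactant side's; the geometries, the harmonic frequencies and the energies all come from one level, B3LYP-D3(BJ)/def2-SVP in the gas phase; for the free energies every species is an ideal gas at 1 atm and 298.15 K; the entropy term is minus the temperature times the change of entropy, product side less reactant side, a plus sign for entropy lost. The electronic reaction energy of this step, -42.1 kcal/mol, becomes -24.2 kcal/mol in free energy: the correction amounts to +17.9 kcal/mol. Two molecules end as one, so free motion has turned into vibration: the entropy term alone comes to +16.4 kcal/mol; what is left of the correction, +1.5 kcal/mol, is zero-point energy and thermal enthalpy. Over 30,148 computed steps of every class in which two molecules become one (up to 28 non-hydrogen atoms), the median of the corrections is +18.1 kcal/mol and four in five fall between +16.0 kcal/mol and +19.8 kcal/mol; without a class to go by, the rule by the count of molecules gives the estimate: the electronic reaction energy plus 18.1 kcal/mol, with a margin of 2.1 kcal/mol. The margin is too narrow for some kinds of joining, though, whose correction is only about 15 kcal/mol. In this class by itself 75 steps are counted: a median correction of +17.4 kcal/mol, with four in five from +16.2 kcal/mol to +18.4 kcal/mol; this step lies inside that range. The reaction energy in free energy of a further step of this class is estimated as its electronic reaction energy plus 17.4 kcal/mol, the margin being 1.2 kcal/mol, which is that range's greatest distance from the median and holds at least four in five of the counted corrections; such a margin covers the correction alone and says nothing of how accurate either reaction energy is. For this step the estimate by the count of molecules is -24.0 kcal/mol, the computed value -24.2 kcal/mol: 0.2 kcal/mol away, inside the count's margin of 2.1 kcal/mol. By the class's median, -42.1 kcal/mol plus 17.4 kcal/mol, the estimate for this step is -24.7 kcal/mol: a gap of 0.5 kcal/mol to the computed -24.2 kcal/mol, inside the class's margin of 1.2 kcal/mol; the nearer estimate is the one by the count of molecules. This step's electronic reaction energy is better taken from ωB97M-V/def2-TZVP, which on the same geometries gives -50.1 kcal/mol.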